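`C[C:2]1=[CH:5][CH:9]=[CH:3]C1.N#C[C:4]#[C:6]C#N>>C[C@@:2]12C[C@@H:3]([CH:9]=[CH:5]1)[C:6](C#N)=[C:4]2C#N`

`CO[C:2]1=[CH:5][CH:9]=[CH:3]C1.N#C[C:4]#[C:6]C#N>>CO[C@:2]12C[C@H:3]([CH:9]=[CH:5]1)[C:6](C#N)=[C:4]2C#N`

The two reactions shown share their class: either one, taken from left to right as drawn, is a Diels-Alder reaction with an alkyne as the dienophile.

The one change between the two structures is the group on C2: a methyl group in the methyl member, and a methoxy group, attached through its oxygen, in the methoxy member. The left-hand side of each reaction holds two molecules. One is a five-membered carbon ring with double bonds C2-C5 and C9-C3 and a methylene carbon joining C3 to C2. The other is the alkyne, with triple bond C4-C6 and a cyano group on each of those two carbons. The right-hand side holds one bicyclic molecule in which that methylene carbon bridges C2 and C3. The new bonds are C2-C4 and C3-C6, two carbon-carbon single bonds that the left-hand side lacks. C5-C9 rises to a double bond, while C2-C5 and C9-C3 each drop to a single bond. C4-C6, a triple bond on the left, is a double bond on the right. The changed group stands directly on an atom whose bonds change, on both sides: at one end of a ring double bond on the left, and on a ring-junction carbon carrying the new link to C4 on the right.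

Reaction energies are ranked with their signs, the more negative being the lower, and not ranked at 1.0 kcal/mol or less apart; structures are not part of the comparison: reactants and products are the gas-phase ones in both media; both reaction energies are defined alike: the difference between the separate, relaxed molecules of the two sides, with the left-hand side subtracted; what is compared throughout is the electronic reaction energy at B3LYP-D3(BJ)/def2-SVP.

In the gas phase the reaction energy of the methyl member is -40.1 kcal/mol and that of the methoxy member -36.0 kcal/mol; the methyl member's reaction energy is the lower of the two, by 4.1 kcal/mol.

In a conductor-like polarizable continuum model of acetonitrile the methyl member shows a reaction energy of -42.8 kcal/mol, the methoxy member one of -38.4 kcal/mol, so that the methyl member lies 4.4 kcal/mol lower.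

Subtracting the methyl member's reaction energy from the methoxy member's gives the energy of a formal exchange: the methoxy member's reaction forwards, the methyl member's backwards.

As the medium changes, the methyl member's reaction energy shifts by -2.7 kcal/mol, the methoxy member's by -2.4 kcal/mol; the difference was +4.1 kcal/mol and becomes +4.4 kcal/mol: a change of 0.3 kcal/mol.

Within the class (67 counted pairs from 89 reactions), by size, reaction energies shift by 1.1 kcal/mol in the median and differences change by 0.4 kcal/mol; eight in ten differences change by no more than 0.9 kcal/mol; 53 pairs can be ranked in the gas phase, and in the conductor-like model of acetonitrile the ranking is unchanged in 46, reversed in none and lost, as too close, in 7; this pair was itself counted.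

In the case of one more pair from this class, estimate the difference in the conductor-like model of acetonitrile by the one in the gas phase; eight times out of ten the two lie within 0.9 kcal/mol; the lower member stays the lower in 46 of 53 pairs that can be ranked; the 0.4 kcal/mol of a difference compares with 1.1 kcal/mol for a reaction energy on its own: at least double; the 0.9 kcal/mol reflects how the differences scatter, not how accurate the continuum model is.

This pair's own difference changes by 0.3 kcal/mol between the two settings, within the rule's 0.9 kcal/mol; the methyl member stays the lower member, in the gas phase and in the conductor-like model of acetonitrile.

How often such an estimate holds was counted on some computed cases of the class; for further cases it may hold less often.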